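`CC(=O)c1ccc([C:3]2=[C:6](Cl)[C:10](=[O:5])[C:4](=[O:8])[O:9]2)cc1>>CC(=O)c1ccc([C:3]([C:6](Cl)=[C:10]=[O:5])=[O:9])cc1.[C-:4]#[O+:8]`

`Cl[C:6]1=[C:3](c2ccoc2)[O:9][C:4](=[O:8])[C:10]1=[O:5]>>[O+:8]#[C-:4].Cl[C:6]([C:3](c1ccoc1)=[O:9])=[C:10]=[O:5]`

As drawn, from left to right, either reaction is a loss of carbon monoxide from a furan-2,3-dione to an alpha-oxoketene.

One change separates the two structures: the group on C3, which gives the 4-acetylphenyl member and the 3-furyl member their names. The 4-acetylphenyl group is a benzene ring with an acetyl group opposite its point of attachment. The 3-furyl group is a furan ring attached through a carbon that does not neighbour the furan oxygen. Everything else is drawn alike. Each reactant is a five-membered ring of one oxygen and four carbons. Going round it, O9 is joined to C3 and C4, C3 is double-bonded to C6, C6 carries the chlorine and is joined to C10, and C10 is joined to C4. C10 and C4 are both carbonyl carbons, with O5 and O8 as their oxygens.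

In both members, two bonds break and none forms: O9-C4 and C4-C10. C4 leaves with O8 as carbon monoxide, and C4-O8 rises to a triple bond. In the remaining fragment, O9-C3 rises to a double bond, C6-C3 drops to a single bond, and C10-C6 rises to a double bond. That fragment is an open chain: C3 is a ketone carbon bonded to C6, and C6 keeps the chlorine as part of a ketene unit running through C10 to O5.

The varied group stays on C3. C3 belongs to neither broken bond, but it sits next to O9, one end of O9-C4. The acetyl group and the furan oxygen lie further off.

Every barrier below is an electronic energy at B3LYP-D3(BJ)/def2-SVP; the zero of both barriers is the reactant at its lowest located minimum; one set of geometries, from the gas phase, serves both media; at 1.0 kcal/mol or less a gap counts as too close to call.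

In the gas phase the barrier is 35.0 kcal/mol for the 4-acetylphenyl member and 35.5 kcal/mol for the 3-furyl member; the gap, 0.5 kcal/mol, is too close to call.

In a conductor-like polarizable continuum model of acetonitrile the calculation gives 37.7 kcal/mol for the 4-acetylphenyl member and 39.1 kcal/mol for the 3-furyl member: the two lie 1.4 kcal/mol apart, and the 4-acetylphenyl member has the lower barrier.

The barriers move by +2.7 kcal/mol for the 4-acetylphenyl member and by +3.6 kcal/mol for the 3-furyl member between the gas phase and the conductor-like model of acetonitrile; the 3-furyl member's barrier less the 4-acetylphenyl member's makes a gap of +0.5 kcal/mol before the change and of +1.4 kcal/mol after, a move of 0.9 kcal/mol.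

With 345 pairs of 238 reactions of this class counted, barriers move by 3.0 kcal/mol in the median, gaps by 0.4 kcal/mol, each taken without its sign; in eight of ten pairs the gap moves by 0.9 kcal/mol at most; where the gap is called in the gas phase, in 196 pairs, the order holds in the conductor-like model of acetonitrile in 183, turns in none and is too close to call in 13; the count takes in this pair too.

As for a further pair of this class, what the gap is in the gas phase serves as the estimate in the conductor-like model of acetonitrile, and eight of ten stay within 0.9 kcal/mol of that; against a gap's 0.4 kcal/mol, a barrier's own median move is 3.0 kcal/mol: twice as much or more; the 0.9 kcal/mol comes from the spread of the gaps' moves and says nothing of the error of the continuum model.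

With 0.9 kcal/mol, the move of this pair's gap lies within the allowance of 0.9 kcal/mol; too close to call in the gas phase, the pair's order is called in the conductor-like model of acetonitrile: the 4-acetylphenyl member has the lower barrier.

How often such an estimate holds was counted on some computed cases of the class; for further cases it may hold less often.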